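Two carbonyl carbons stand one methylene group apart in the reaction as drawn, `C[C:8](C[C:7](=O)[NH:2]O)=[O:6]>>C[C:8]1([NH:2]O)C[C:7](=O)[O:6]1`. A class means here the same pattern of bonds that form, break or change their order, between the same elements; its members are steps of two public data sets, computed anew. The reactant is a hydroxamic acid that also carries a ketone. C8 is the ketone carbon: it bears a methyl group, the methylene group and the doubly bonded oxygen O6. C7 is the acyl carbon of the hydroxamic acid: it bears the same methylene group, a doubly bonded oxygen without a label, and the nitrogen N2. N2 bears one hydrogen and a hydroxyl group, so this nitrogen has an oxygen of its own beside its bond to the acyl carbon. The four reacting atoms are therefore two carbons and two heteroatoms, and in the reactant each carbon holds one of the heteroatoms: N2 on C7, O6 on C8. The drawn change exchanges these partners. N2-C8 forms, and C7-O6 forms. N2-C7 breaks. C8-O6 drops to a single bond. Two bonds thus form, one breaks, and one changes its order, while the carbon chain from the methyl group through C8 and the methylene group to C7 stands in both structures. At the saddle point, N2, C8, O6 and C7 form a ring of four atoms. The product is a beta-lactone, and its new feature is a ring of four atoms made up of C8, the methylene carbon, C7 and O6. C8 now bears the methyl group, the ring oxygen O6 and N2, which keeps its hydrogen and hydroxyl group, and C7 is the lactone carbonyl carbon, bonded to O6. Barriers from the minimum at the reactant end of the path, in electronic energy, in the gas phase, on geometries optimised at B3LYP-D3(BJ)/def2-SVP. -0.5 kcal/mol: by so much this step's barrier moves from B3LYP/def2-SVP, 69.2 kcal/mol, to B3LYP-D3(BJ)/def2-SVP, 68.7 kcal/mol. For that change the class's median is -0.3 kcal/mol over 96 steps computed alike; eight of ten lie between -1.0 kcal/mol and +0.2 kcal/mol; this step lies inside that span. The class's median move, -0.3 kcal/mol, is small: what counts on a next step of this class computed alike is the allowance: the barrier at B3LYP/def2-SVP with the median added came within 0.7 kcal/mol of the barrier at B3LYP-D3(BJ)/def2-SVP in eight of ten or more of these steps. This step's own sum, 68.9 kcal/mol, misses its barrier at B3LYP-D3(BJ)/def2-SVP by 0.2 kcal/mol: within the allowance; without the median added the miss is 0.5 kcal/mol; this step is itself among the 96 steps counted.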